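Reading the drawing: `[CH3:9][OH:1].C1CC([C:2](C2CC2)=[O:6])C1>>[CH2:9]=[O:1].C1CC([C@H:2](C2CC2)[OH:6])C1`. As drawn, from left to right, this step is an uncatalysed transfer of two hydrogens from an alcohol to a carbonyl group. The alcohol is methanol: C9 is its carbon, bearing three hydrogens, one of them named H9, and O1 is its oxygen, bearing H1. Only hydrogens and O1 sit on C9. The other molecule is a ketone. C2 is its carbonyl carbon, doubly bonded to O6, and its two carbon neighbours each belong to a ring. One is a cyclobutyl group, a four-membered ring, and the other is a cyclopropyl group, a three-membered ring. Each ring is attached to C2 through one ring carbon, and that ring carbon bears one hydrogen. O6 is bonded to C2 alone. Note to self: the ketone brings no hydrogen on C2 or O6, and the two that arrive there both come from methanol. Take them one at a time. H9 moves from carbon to carbon: H9-C9 breaks and H9-C2 forms. H1 moves from oxygen to oxygen: O1-H1 breaks and H1-O6 forms. All four of these are bonds to hydrogen. The two carbon-oxygen pairs stay connected, with a change of order in each: C9-O1 rises to a double bond, and C2-O6 drops to a single bond. The ring bonds are on neither side of the change. New on the right: formaldehyde, with C9 bearing two hydrogens and doubly bonded to O1, and a secondary alcohol, with C2 now bearing the former H9 and a hydroxyl group made of O6 and the former H1. That gives C2 four different groups, and the drawing specifies it as a stereocentre. On geometries from B3LYP-D3(BJ)/def2-SVP throughout: electronic energies in the gas phase, with barriers from the separated molecules. From B3LYP-D3(BJ)/def2-SVP to B3LYP-D3(BJ)/def2-TZVP this step's barrier goes from 24.1 kcal/mol to 29.8 kcal/mol: by +5.7 kcal/mol. That move has a median of +5.4 kcal/mol in its class (51 steps computed alike) and runs from +4.7 kcal/mol to +6.1 kcal/mol in eight of ten: this step lies inside that span. What to allow for on a next step of this class computed alike: 0.7 kcal/mol around the barrier at B3LYP-D3(BJ)/def2-SVP with the class's median added, as in eight of ten or more of these steps. For this step too the sum came within the allowance: 29.5 kcal/mol, 0.3 kcal/mol from its barrier at B3LYP-D3(BJ)/def2-TZVP; with nothing added the two barriers lie 5.7 kcal/mol apart; this step is itself among the 51 steps counted.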